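The forecaster saw two drawn structures, the list of bonds that change, and the method. It saw no energy, no length and no bond order. The reactant is `[H]/N=C\C(O)=C(/N)C=C` and the product is `[H]/N=C\C(O)([C-]=[NH2+])C=C`; with labels the step is `[H]/N=C\[C:2](O)=[C:4](\[CH:9]=C)[NH2:8]>>[H]/N=C\[C:2](O)([CH:9]=C)[C-:4]=[NH2+:8]`.

What can be read off the drawings? A vinyl group is attached through C9 to C4, the carbon that also bears the amino nitrogen N8. C2 bears the hydroxyl group and the imine side chain. In the product the vinyl group stands on C2. C2-C9 forms and C4-C9 breaks. C4 is drawn with a negative formal charge and N8 with a positive one.

How did the reasoning toward a barrier run? The forecaster pictured C9 bridging C2 and C4 while bonded in part to both. It reasoned that turning a conjugated alkene into a carbanion next to an iminium nitrogen would cost a great deal of energy. The bridging vinyl group was expected to give some help, though the forecaster thought that this help could not make up the cost. The forecaster argued that the reverse shift should be cheap but not free, so that the barrier should lie only somewhat above the cost of the product.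

What look did it give the transition state? The forecaster inferred that the saddle point should resemble the product. The new bond was expected to be fairly short already, and the breaking bond was expected to be stretched further than that. To the forecaster this asymmetry meant a late transition state.

Now the geometry. C9, C2 and C4 form a three-membered ring at the saddle point, and the change at N8 lies outside it. The new bond ends as C2-C9 measuring 1.52 Å at the product end of the path, and the optimised saddle point has C2-C9 measuring 1.79 Å at the transition state. The forecast of 1.80 Å for C2-C9 was 0.01 Å too long, which counts as a hit.

The bond that opens starts as C4-C9 measuring 1.47 Å at the reactant end of the path, and on the way it appears as C4-C9 measuring 1.68 Å at the transition state. For this distance, the forecast of 1.95 Å for C4-C9 was 0.27 Å too long.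

How far have the bonds come? A word on definitions: charges are IAO charges and bond orders are Wiberg bond orders in the IAO basis, at B3LYP-D3(BJ)/def2-SVP. By these bond orders C2-C9 has made 54% of its change in bond order at the transition state, and C4-C9 has made 40% of its change in bond order. The average follows: the two forming and breaking bonds have made 47% of their change in bond order on average. On the place of the saddle point along the path: the blind forecast that the transition state would be late does not hold: the transition state is central.

How high is the climb? The convention is this: barriers are counted from the minimum at the reactant end of the path; unless something else is named they are given in electronic energy, in the gas phase, at ωB97M-V/def2-TZVP//B3LYP-D3(BJ)/def2-SVP. The product end lies at a 34.2 kcal/mol reaction energy in electronic energy between the minima at the two ends of the path at ωB97M-V/def2-TZVP//B3LYP-D3(BJ)/def2-SVP in the gas phase. Across the methods, with the saddle point and the minima on both sides kept as optimised at B3LYP-D3(BJ)/def2-SVP, the barrier in electronic energy above the minimum at the reactant end of the path in the gas phase comes to 69.9 kcal/mol at B3LYP-D3(BJ)/def2-SVP, 67.8 kcal/mol at M06-2X/def2-TZVP and 67.5 kcal/mol at ωB97M-V/def2-TZVP. As to the height, the blind forecast of 50.0 kcal/mol for the barrier in electronic energy above the minimum at the reactant end of the path at ωB97M-V/def2-TZVP//B3LYP-D3(BJ)/def2-SVP in the gas phase was 17.5 kcal/mol too low. At this level the saddle point also lies further above the product than the forecaster expected, so the reverse shift costs more than was guessed.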